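In `O=[C:2]1CC[N:7]=[CH:6][NH:9]1>>[H]/[N:9]=[CH:6]/[N:7]1CC[C:2]1=O`, with C2-N7 to be made and N9-C2 to be broken, how high is the barrier, and what allowance does it give for a next step of its kind?

The bonds that change in this step: a carbon-nitrogen bond forms, a carbon-nitrogen bond breaks, a carbon-nitrogen single bond becomes a double bond and a carbon-nitrogen double bond becomes a single bond; the members of its class, steps that start from one molecule, drawn from two public data sets and recomputed here, share this pattern. The class takes in which changing bonds share an atom and leaves out all else in a structure; in size the members go up to 9 non-hydrogen atoms.

The reactant is one molecule, a six-membered ring of C2, two methylene carbons, N7, C6 and N9. C2 is a carbonyl carbon, bonded to the oxygen outside the ring, to one methylene carbon and to N9. N9 is the nitrogen of a cyclic amide and bears a hydrogen. C6 bears a hydrogen and stands between N9 and N7 as the carbon of an amidine unit, with its double bond to N7. N7 is bonded to the other methylene carbon and has no hydrogen. At the saddle point the reacting atoms C2, N7, C6 and N9 form a ring of four atoms. With C2 passing from N9 to N7, N9-C6 rises to a double bond and C6-N7 drops to a single bond. The product holds a new four-membered ring of C2, the two methylene carbons and N7, a cyclic amide with N7 as its nitrogen. N7 now also bears C6 as a side chain, and C6 ends in N9, an imine nitrogen with one hydrogen.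

On geometries from B3LYP-D3(BJ)/def2-SVP throughout: electronic energies in the gas phase, with barriers from the minimum at the reactant end of the path. From M06-2X/def2-TZVP to ωB97M-V/def2-TZVP this step's barrier goes from 73.9 kcal/mol to 71.4 kcal/mol: by -2.5 kcal/mol. Over 83 steps of the class, computed alike, that change has a median of -1.7 kcal/mol; its middle eight tenths run from -2.7 kcal/mol to -1.2 kcal/mol: this step lies inside that span. What carries over to a next step computed alike is the barrier at M06-2X/def2-TZVP plus the class's median, with an allowance of 1.0 kcal/mol, as an estimate of the barrier at ωB97M-V/def2-TZVP: of the steps counted, eight of ten or more bear that out. Left as it stands, this step's 73.9 kcal/mol at M06-2X/def2-TZVP lies 2.5 kcal/mol from its barrier at ωB97M-V/def2-TZVP; the sum with the median, 72.2 kcal/mol, is 0.8 kcal/mol off, within the allowance. This step is itself among the 83 steps counted.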